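Start with the groups on the reacting atoms, as you can read them off the drawing: `F[C:7]([CH:5]=[CH2:8])=[CH2:3].N#CCOC(=O)[CH:6]=[CH2:2]>>N#CCOC(=O)[C@@H:6]1[CH2:8][CH:5]=[C:7](F)[CH2:3][CH2:2]1`. The step drawn here, read from left to right, is a Diels-Alder reaction.

What sits where on the diene, `[CH2:8]=[CH:5][C:7](=[CH2:3])F`? You have a chain of four carbons: C3, C7, C5, C8. C3 and C8 are its two methylene ends. C7 and C5 are its inner carbons, and C7 carries the fluorine, right next to the methylene end C3. C5 carries a hydrogen. The double bonds are C7-C3 and C8-C5, and C5-C7 joins them by a single bond.

And the partner, `[CH2:2]=[CH:6]C(=O)OCC#N`? Its double bond is C6-C2. C2 is a methylene end. C6 carries a hydrogen and the ester group, and the oxygen of that ester bears a methylene group with a cyano group on it.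

Which atoms meet? C8 meets C6, and C3 meets C2. Two bonds form: C8-C6 and C3-C2. What becomes of the double bonds you started with? C7-C3, C8-C5 and C6-C2 each drop to a single bond, and C5-C7 rises to a double bond.

What is new in the product, `N#CCOC(=O)[C@@H:6]1[CH2:8][CH:5]=[C:7](F)[CH2:3][CH2:2]1`? It has a six-membered ring of carbon atoms with one double bond, C5-C7. The fluorine on C7 now stands on that ring double bond, and the ester group stands on C6, a ring carbon drawn with a defined configuration.

The geometries come from B3LYP-D3(BJ)/def2-SVP; the barriers, electronic energies in the gas phase, count from the separated molecules. The barrier of this step: 14.1 kcal/mol at M06-2X/def2-TZVP; 15.2 kcal/mol at ωB97M-V/def2-TZVP; the move, +1.1 kcal/mol. Eight of ten of the 3,831 steps of its class computed alike show a move between -0.2 kcal/mol and +1.2 kcal/mol, with a median of +0.7 kcal/mol: this step lies inside that span. Add the class's median to a barrier at M06-2X/def2-TZVP: in eight of ten or more of these steps the sum lay within 0.9 kcal/mol of the barrier at ωB97M-V/def2-TZVP; on a next step of the class allow for as much. For this step too the sum came within the allowance: 14.8 kcal/mol, 0.4 kcal/mol from its barrier at ωB97M-V/def2-TZVP.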